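`c1csc([C:1]#[CH:7])c1.C[B:4](C)[Cl:6]>>C[B:4](C)/[C:1](c1cccs1)=[CH:7]\[Cl:6]`

`FC(F)(F)[C:1]#[CH:7].C[B:4](C)[Cl:6]>>C[B:4](C)/[C:1](C(F)(F)F)=[CH:7]\[Cl:6]`

Each of the two reactions drawn here, read from left to right, is a haloboration of an alkyne, boron and the halogen adding to one side over four centres.

The single change between the two structures is the group on C1: a 2-thienyl group in the 2-thienyl member, a trifluoromethyl group in the trifluoromethyl member. Note for later: that group sits directly on a reacting atom. C1 is the alkyne carbon that takes up boron. The 2-thienyl group is a five-membered ring with one sulfur, attached through the ring carbon next to the sulfur. The trifluoromethyl group is one carbon carrying three fluorines. Each alkyne is terminal: C1 is triple-bonded to C7, and C7 carries one hydrogen. The other partner is identical in both members, a borane in which B4 carries two methyl groups and Cl6. Now the bonds, for both members at once: two bonds form, C1-B4 and C7-Cl6, and one breaks, B4-Cl6. C1-C7 is triple in the alkyne and double in the product. Both methyl groups stay on B4. Each product is a chlorinated alkenyl borane: C1 holds the dimethylboron unit and the varied group, C7 holds Cl6 and its hydrogen, and B4 and Cl6 are drawn cis across C1-C7.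

Either member's barrier starts from the separated molecules; the numbers compared are electronic energies in the gas phase; no lower barrier is named where the two lie within 1.0 kcal/mol; one set of geometries, from B3LYP-D3(BJ)/def2-SVP, serves both levels.

At B3LYP/def2-SVP one finds a barrier of 26.4 kcal/mol for the 2-thienyl member and of 23.1 kcal/mol for the trifluoromethyl member: the two lie 3.3 kcal/mol apart, and the trifluoromethyl member has the lower barrier.

At B3LYP-D3(BJ)/def2-SVP, the 2-thienyl member has a barrier of 17.4 kcal/mol and the trifluoromethyl member one of 15.9 kcal/mol: the trifluoromethyl member has the lower one, by 1.5 kcal/mol.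

Set against B3LYP/def2-SVP, B3LYP-D3(BJ)/def2-SVP moves the 2-thienyl member's barrier by -9.0 kcal/mol and the trifluoromethyl member's by -7.2 kcal/mol; taken as the trifluoromethyl member's barrier less the 2-thienyl member's, the gap is -3.3 kcal/mol at B3LYP/def2-SVP and -1.5 kcal/mol at B3LYP-D3(BJ)/def2-SVP, a move of 1.8 kcal/mol.

Over 35 counted pairs, made of 39 reactions of this class, 7.3 kcal/mol is the median size of a barrier's move and 0.7 kcal/mol that of a gap's; eight of ten gaps move by 1.3 kcal/mol or less; of the 27 pairs whose gap is called at B3LYP/def2-SVP, the order is kept at B3LYP-D3(BJ)/def2-SVP by 26, turned round by none and too close to call for 1; this pair is one of those counted.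

When a further pair of the class is taken up, the gap at B3LYP/def2-SVP carries over to B3LYP-D3(BJ)/def2-SVP as it is, within 1.3 kcal/mol in eight cases of ten; against a gap's 0.7 kcal/mol, a barrier's own median move is 7.3 kcal/mol: twice as much or more; how true either level is lies outside these numbers.

Here the gap moves by 1.8 kcal/mol and so lies beyond the 1.3 kcal/mol that eight of ten keep; the pair's order holds: the trifluoromethyl member has the lower barrier at B3LYP/def2-SVP and at B3LYP-D3(BJ)/def2-SVP.

How often such an estimate holds was counted on some computed cases of the class; for further cases it may hold less often.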